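`C=[C:3]1[C:9](N)=[C:7](C)O[CH2:4]1`

Two bonds have to be dealt with in this step. C4-C7 forms and C4-C3 breaks. What does that mean for the skeleton? In the reactant `C=[C:3]1[C:9](N)=[C:7](C)O[CH2:4]1` the methylene carbon C4 stands between the ring oxygen and C3, the carbon that carries the methylene group outside the ring. C3 is joined to C9, which bears the amino group, and C9 is doubly bonded to C7, which bears the methyl group and the same oxygen. C4 leaves C3 and attaches to C7 while it keeps its oxygen, so a three-membered ring of C4, C7 and oxygen closes in the product `C=[C:3]=[C:9](N)[C@@:7]1(C)O[CH2:4]1`. Along the chain, C9-C3 rises to a double bond and C7-C9 drops to a single bond. At the saddle point the reacting atoms C3, C4, C7 and C9 form a ring of four atoms.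

What has to be known before any height is quoted? The convention, and where the structures came from. The saddle point and the minima on both sides of it were optimised at B3LYP-D3(BJ)/def2-SVP, and every other level named below is a single point on those structures. For all that follows, energies are given in electronic energy at B3LYP-D3(BJ)/def2-SVP in the gas phase, unless something else is named, and a barrier is counted from the minimum at the reactant end of the path.

How high is the climb, and how does the number depend on the level that is asked? For the migration of C4 the calculation gives an 89.8 kcal/mol barrier in electronic energy above the minimum at the reactant end of the path at B3LYP-D3(BJ)/def2-SVP in the gas phase. Leaving out the dispersion term, the calculation gives an 89.2 kcal/mol barrier in electronic energy above the minimum at the reactant end of the path at B3LYP/def2-SVP//B3LYP-D3(BJ)/def2-SVP in the gas phase. The next level in line yields a 90.8 kcal/mol barrier in electronic energy above the minimum at the reactant end of the path at M06-2X/def2-TZVP//B3LYP-D3(BJ)/def2-SVP in the gas phase. The last one yields a 91.4 kcal/mol barrier in electronic energy above the minimum at the reactant end of the path at ωB97M-V/def2-TZVP//B3LYP-D3(BJ)/def2-SVP in the gas phase.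

Where does the path end in energy? At the level of the optimisation the calculation gives a 41.4 kcal/mol reaction energy in electronic energy between the minima at the two ends of the path at B3LYP-D3(BJ)/def2-SVP in the gas phase. Next to it stands a 40.6 kcal/mol reaction energy in electronic energy between the minima at the two ends of the path at B3LYP/def2-SVP//B3LYP-D3(BJ)/def2-SVP in the gas phase. The third level gives a 37.6 kcal/mol reaction energy in electronic energy between the minima at the two ends of the path at M06-2X/def2-TZVP//B3LYP-D3(BJ)/def2-SVP in the gas phase, and the fourth gives a 39.0 kcal/mol reaction energy in electronic energy between the minima at the two ends of the path at ωB97M-V/def2-TZVP//B3LYP-D3(BJ)/def2-SVP in the gas phase.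

What remains to be asked is the size of each move against the starting level. As for the dispersion term, at B3LYP-D3(BJ)/def2-SVP, in electronic energy, the D3(BJ) dispersion term moves the barrier, counted from the minimum at the reactant end of the path, by 0.5 kcal/mol, which counts as about the same. As for the other end of the series, in electronic energy in the gas phase, the change from B3LYP-D3(BJ)/def2-SVP to ωB97M-V/def2-TZVP//B3LYP-D3(BJ)/def2-SVP raises the barrier, counted from the minimum at the reactant end of the path, by 1.7 kcal/mol.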